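`[N-:9]=[N+:3]=[O:7].C1CC1[CH:2]=[CH2:4]>>C1CC1[C@@H:2]1[N:9]=[N:3][O:7][CH2:4]1`

`[N-:9]=[N+:3]=[O:7].CC(C)(C)[CH:2]=[CH2:4]>>CC(C)(C)[C@H:2]1[N:9]=[N:3][O:7][CH2:4]1`

One class holds both reactions shown: taken from left to right as drawn, either one is a 1,3-dipolar cycloaddition of nitrous oxide to an alkene.

The single change between the two structures is the group on C2: a cyclopropyl group in the cyclopropyl member, a tert-butyl group in the tert-butyl member. On the left-hand side of each reaction stand two molecules: nitrous oxide, with N9, N3 and O7 in a chain and N3 at its centre, and an alkene whose double bond joins C2 to the terminal methylene carbon C4. On the right-hand side stands one molecule, a five-membered ring of C2, N9, N3, O7 and C4. For both members, two bonds form, O7-C4 and N9-C2, and neither exists on the left-hand side. C4-C2 drops to a single bond, and O7-N3 drops to a single bond. The formal charges on N9 and N3 are gone from the right-hand side. On each side, the changed group is bonded directly to C2, an atom that gains the new bond to N9.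

One definition serves both members: right-hand side less left-hand side, taken between the separate, relaxed molecules of the two sides; the four reaction energies are computed at B3LYP-D3(BJ)/def2-SVP for the gas phase; reaction energies are ranked with their signs, the more negative being the lower, and not ranked at 1.0 kcal/mol or less apart; the same structures, optimised at B3LYP-D3(BJ)/def2-SVP, are used for both kinds of energy, and the harmonic frequencies come from that level; free energy is meant at 298.15 K, with each molecule as an ideal gas at 1 atm; both reactions join two molecules into one; the entropy lost with the free motion of two molecules enters only the free energy, with a plus sign. In electronic energy, -6.8 kcal/mol is computed as the reaction energy of the cyclopropyl member, -9.3 kcal/mol as that of the tert-butyl member, so that the tert-butyl member lies 2.5 kcal/mol lower. Taken in free energy, the reaction energy is 7.4 kcal/mol in the cyclopropyl member's case and 5.1 kcal/mol in the tert-butyl member's; the two differ by 2.3 kcal/mol, with the tert-butyl member the lower. The difference, the tert-butyl member's reaction energy less the cyclopropyl member's, is what a formal exchange would cost or give: the tert-butyl member's reaction forwards together with the cyclopropyl member's backwards. From electronic energy to free energy, +14.2 kcal/mol is the shift of the cyclopropyl member's reaction energy and +14.4 kcal/mol that of the tert-butyl member's; the difference between the two changes by 0.2 kcal/mol, from -2.5 kcal/mol to -2.3 kcal/mol. From 211 reactions of this class 242 pairs were formed and counted: signs aside, the median is 14.5 kcal/mol for a reaction energy's shift and 0.4 kcal/mol for a difference's change, and 0.9 kcal/mol bounds the change in eight pairs out of ten; a lower member can be named in electronic energy in 177 pairs: in free energy the same member is lower in 162, the other in none, and the call is too close in 15; this pair is one of the pairs counted for the class. If a further pair from the class is to be judged, carry the difference in electronic energy over unchanged; eight times out of ten the difference in free energy lies within 0.9 kcal/mol of that; the ranking is kept in 162 of 177 ranked pairs; a difference changes by 0.4 kcal/mol in the median, a reaction energy on its own shifts by 14.5 kcal/mol: at least twice as much; the counts compare one setting with the other and give no verdict on the harmonic treatment. Carried over unchanged, this pair's difference would be off by 0.2 kcal/mol, within the 0.9 kcal/mol allowed; the ranking is the same both times: the tert-butyl member lies lower in electronic energy and in free energy.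

How often such an estimate holds was counted on some computed cases of the class; for further cases it may hold less often.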